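In `C[S@:8](=[O:1])[S:7][CH2:6]C#N>>C[S:8][OH:1].N#C[CH:6]=[S:7]`, the reactant carries a methyl group and a doubly bonded oxygen, O1, on S8, which is a stereocentre as drawn. S7 joins S8 to C6, a methylene carbon that bears H6, another hydrogen and the cyano group. The step drawn here, read from left to right, is a syn elimination of a thiosulfinate over five centres, giving a thiocarbonyl compound and a sulfenic acid. The H6-C6 bond breaks, the S7-S8 bond breaks, and the H6-O1 bond forms; at the saddle point the reacting atoms H6, O1, S8, S7 and C6 form a ring of five atoms. C6-S7 rises to a double bond and S8-O1 drops to a single bond. In the sulfenic acid `C[S:8][OH:1]`, S8 now bears the methyl group and the hydroxyl oxygen O1; in the thiocarbonyl compound `N#C[CH:6]=[S:7]`, S7 is terminal and C6 bears the cyano group and one hydrogen. Electronic energies in the gas phase, barriers from the reactant at its lowest located minimum; both levels on geometries from B3LYP-D3(BJ)/def2-SVP. This step's barrier is 12.9 kcal/mol at B3LYP-D3(BJ)/def2-SVP and 22.1 kcal/mol at ωB97M-V/def2-TZVP: it moves by +9.2 kcal/mol. Eight of ten of the 96 steps of its class computed alike show a move between +9.5 kcal/mol and +11.8 kcal/mol, with a median of +10.6 kcal/mol: this step lies under the lower end of that span. The class's median added to the barrier at B3LYP-D3(BJ)/def2-SVP estimates the barrier at ωB97M-V/def2-TZVP for a next step computed alike, 1.2 kcal/mol being the allowance: no fewer than eight of ten counted steps lay within the allowance. Left as it stands, this step's 12.9 kcal/mol at B3LYP-D3(BJ)/def2-SVP lies 9.2 kcal/mol from its barrier at ωB97M-V/def2-TZVP; the sum with the median is 23.5 kcal/mol, 1.4 kcal/mol the distance left: outside the allowance. This step is itself among the 96 steps counted.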